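How do an imine nitrogen and a hydroxyl oxygen trade places across a carbon-carbon bond, and what does that cost?

Let us begin with the drawing: `C=[N:9][CH:3](N)[C:2](C)(O)[OH:4]>>C=[N:9][C:2](C)(O)[CH:3](N)[OH:4]`. C2 bears a methyl group and two hydroxyl groups, one of which is O4. C3, its neighbour, bears an amino group and one hydrogen. C3 is also joined to N9, the imine nitrogen, whose double bond goes to a methylene end. C2-N9 and C3-O4 form, and C2-O4 and C3-N9 break. So N9 moves from C3 to C2, and O4 moves from C2 to C3.

The forecaster reasoned that two sigma bonds would have to be broken part of the way at once, with poor overlap in a bridged geometry. Loosening C2-O4 should build positive character at C2, and the remaining hydroxyl lone pairs should stabilise it. The forecaster thought that the lone pair of N9 could begin bonding to C2 as O4 departed. The amino group on C3 was expected to help as C3-N9 weakened and O4 arrived. The forecaster concluded that C2-O4 would stretch first and that C2-N9 would form through a bridged nitrogen. Only afterward would C3-N9 release and C3-O4 close. That path should behave as two stages, with cleavage and bridging and then completion on the other side. The forecaster judged that the transition state would lie roughly midway between reactant and product. The barrier was expected to reflect mainly the intrinsic cost of the bridged transition state.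

Now the path itself, from the reactant end onward. Keep in mind that what follows is electronic energy at B3LYP-D3(BJ)/def2-SVP in the gas phase wherever nothing else is named, with each barrier counted from the minimum at the reactant end of the path. Also, the bond orders are of Wiberg's kind, in the IAO basis and the charges are IAO charges.

The bonds to watch on the way up are C3-N9 and C2-O4. At 26% of the stretch of the path in which the bonds change the electronic energy at B3LYP-D3(BJ)/def2-SVP in the gas phase is 55.8 kcal/mol above the minimum at the reactant end of the path, with C2-N9 at 2.50 Å (bond order 0.02), C3-O4 at 2.27 Å (0.04), C2-O4 at 1.66 Å (0.77), C3-N9 at 2.09 Å (0.58). The forecast that C2-O4 would stretch first does not hold: at this point C3-N9 has stretched further.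

Where does the transition state lie? The transition state lies at 54% of the stretch of the path in which the bonds change. The blind forecast that the transition state would be central holds: the four forming and breaking bonds have made 51% of their change in bond order at the transition state, on average: by that measure (under 40% early, over 60% late) it is central; where it lies on the way, in per cent of the stretch, is another measure.

How high does it stand? The calculation finds a barrier of 96.3 kcal/mol in electronic energy above the minimum at the reactant end of the path at ωB97M-V/def2-TZVP//B3LYP-D3(BJ)/def2-SVP in the gas phase. Beside it stands a barrier of 89.5 kcal/mol in electronic energy above the minimum at the reactant end of the path at B3LYP-D3(BJ)/def2-SVP in the gas phase. The blind forecast of 47.0 kcal/mol for the barrier in electronic energy above the minimum at the reactant end of the path at B3LYP-D3(BJ)/def2-SVP in the gas phase was 42.5 kcal/mol too low.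

Do the bonds change together or one after the other? Along the path C3-N9 changes before C2-N9, and along the path C3-O4 lags behind C2-O4. The forecast that C3-N9 would release only after C2-N9 had formed does not hold. As to the sequence, the blind forecast that C2-O4 would change before C2-N9 along the path holds: along the path C2-N9 lags behind C2-O4. The forecast that the path would run in two stages does not hold: the path has a single stage.

Then turn to C2-N9 and C3-O4, the two new bonds. At 100% of the stretch of the path in which the bonds change the electronic energy at B3LYP-D3(BJ)/def2-SVP in the gas phase is 26.8 kcal/mol above the minimum at the reactant end of the path, with C2-N9 at 1.66 Å (bond order 0.88), C3-O4 at 1.52 Å (0.88), C2-O4 at 2.39 Å (0.03), C3-N9 at 2.61 Å (0.01). The point at 100% of that stretch is not the path's end: its energy stands 22.5 kcal/mol above the minimum at the product end of the path. The calculation gives a reaction energy in electronic energy between the minima at the two ends of the path at B3LYP-D3(BJ)/def2-SVP in the gas phase that comes to 4.3 kcal/mol.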